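Which bonds change when this bicycle gives off dinitrogen, and what can its numbers tell me about a further step of the same class?

Read the groups off the drawing, `CN(C)[C@@H]1C[C@@:6]2(C)[N:8]=[N:1][C@@H:4]1[N:3]=[N:7]2>>CN(C)[C@@H]1C[C:6](C)=[N:8][N:1]=[CH:4]1.[N:3]#[N:7]`. C6 carries a methyl group and bears no hydrogen, while C4 carries one hydrogen. The carbon next to C4 holds the dimethylamino group, and a methylene group stands next to C6.

As drawn, from left to right, this step is a retro-Diels-Alder loss of dinitrogen from the bicyclic adduct of an azine and an alkene.

C6 and C4 are the bridgeheads of the reactant, and three bridges of two atoms each join them: N8 and N1, doubly bonded to each other; N3 and N7, also doubly bonded; and the two carbons just named. On the product side stand two molecules. One is dinitrogen, made of N3 and N7. The other is a six-membered ring of C6, N8, N1, C4 and those two carbons. The bonds that are gone are C6-N7 and N3-C4, and no atoms that stood apart in the reactant are newly joined. N7-N3 rises to a triple bond. C6-N8 rises to a double bond, as does C4-N1, and N1-N8 drops to a single bond.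

Both levels are run on one set of geometries, from B3LYP-D3(BJ)/def2-SVP; the comparison is of electronic energies in the gas phase; a reaction energy is the difference between the separate, relaxed molecules of the two sides. This step's reaction energy is -37.7 kcal/mol at B3LYP/def2-SVP and -31.9 kcal/mol at B3LYP-D3(BJ)/def2-SVP: a shift of +5.8 kcal/mol. Over 538 counted steps of this class, the shift has its median at +5.4 kcal/mol; +4.8 kcal/mol to +5.9 kcal/mol holds eight of ten; this step is among those counted and lies inside that span. As to a further step of the class, its reaction energy at B3LYP/def2-SVP plus 5.4 kcal/mol stands for the one at B3LYP-D3(BJ)/def2-SVP, allowing 0.6 kcal/mol, as far as that span reaches from the median; such a margin covers the move from one level to the other and says nothing of the error left at the second. On this step: -37.7 kcal/mol plus 5.4 kcal/mol gives -32.3 kcal/mol; the value computed at B3LYP-D3(BJ)/def2-SVP is -31.9 kcal/mol; the difference, 0.4 kcal/mol, is inside the margin.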